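How high is the barrier of `CCC[NH2+:3][C@@](OCC(F)(F)F)(c1n[nH]cc1NC(=O)c1c(OC)cccc1OC)[O-:10].c1cc[nH:4][c:2](=[O:9])c1>>CCC[NH:3][C@@](OCC(F)(F)F)(c1n[nH]cc1NC(=O)c1c(OC)cccc1OC)[OH:10].c1cc[n:4][c:2]([OH:9])c1`, and how long are H3-O9 and N4-H4 at its transition state?

On seeing the structures, the forecaster thought that the pyridone would bridge the substrate and pass two protons in one concerted relay. The forecaster judged the separated charges of the substrate to be poorly stabilized. It reasoned that the alkoxide oxygen O10 would be very basic and that the ammonium nitrogen N3 would be unusually acidic. Neutralizing those charges should release a lot of energy. The cost of forming the hydroxypyridine tautomer should offset only part of that energy. The forecaster assumed that the reactants would be tightly bound to each other. The forecaster concluded that the barrier would be easy to clear. It reasoned that the strongly basic O10 would pull hardest on H4, which would clearly stretch N4-H4. H3 was expected to stay mainly on N3, so H3-O9 should remain far from a finished hydroxyl bond.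

The drawing shows a proton relay through 2-pyridone that turns a zwitterionic tetrahedral adduct into the neutral one.

In the substrate H3 is bonded to N3, and O10 carries the negative charge. In the pyridone H4 is bonded to N4, and O9 is bonded to C2. In the products the former H3 is bonded to O9 and the former H4 to O10, so O10-H4 and H3-O9 form while N3-H3 and N4-H4 break. The reactants have an N3-H3 distance of 1.05 Å at the reactant end of the path and an N4-H4 distance of 1.06 Å at the reactant end of the path.

Now the energies. Here the level is OrbMol v2 in the gas phase, energies are told in electronic energy and a barrier is measured from the minimum at the reactant end of the path, save where something else is named; at that end the molecules lie together as one complex. Geometries and energies were computed with OrbMol v2, a neural network potential. The step has a barrier of 4.2 kcal/mol. The blind forecast of 3.0 kcal/mol for the barrier turned out 1.2 kcal/mol too low. The relay comes with a -2.5 kcal/mol reaction energy between the minima at the two ends of the path, where the products lie together as one complex. Only one starting conformer was followed.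

What does the saddle point look like? The Wiberg bond orders come from GFN2-xTB. For the two bonds that break, the saddle point has N3-H3 with a bond order of 0.64 at the transition state and N4-H4 with a bond order of 0.33. For the two bonds that form, it has O10-H4 with a bond order of 0.53 and H3-O9 with a bond order of 0.24, and beside them stands O9-C2 with a bond order of 1.38.

Now the lengths, with N4-H4 as the bond that H4 leaves. The saddle point shows an N4-H4 distance of 1.37 Å at the transition state. The forecast of 1.20 Å for N4-H4 turned out 0.17 Å too short. N4-H4 at the transition state, 1.37 Å, is longer than N3-H3, 1.13 Å.

H4 arrives on O10 in the product, which has an O10-H4 distance of 0.99 Å at the product end of the path. The saddle point has an O10-H4 distance of 1.13 Å at the transition state.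

H3 arrives on O9, and the product has an H3-O9 distance of 1.00 Å at the product end of the path. The saddle point has an H3-O9 distance of 1.41 Å at the transition state. The forecast of 1.40 Å for H3-O9 turned out 0.01 Å too short. The potential was trained to reproduce ωB97M-V/def2-TZVPD. The energy of the saddle point was lowered by three tenths of a kcal/mol, a correction fitted to DFT on steps of this kind.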